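Question: for the addition of `[O-:1][N+:6]#[C:9]Cl` to `CC(=O)/[CH:7]=[CH:3]/C(F)(F)F`, follow the changing bonds along the computed path and state where the transition state lies and how high the barrier is.

Two bonds have to be made. C9-C3 forms between the chlorine-bearing carbon of the first partner and the alkene carbon that carries the trifluoromethyl group. O1-C7 forms between the terminal oxygen and the alkene carbon that carries the acetyl group. No bond is broken outright. C9-N6 is drawn triple in the reactant and double in the product. C3-C7 drops to a single bond. With labels the whole change is `Cl[C:9]#[N+:6][O-:1].CC(=O)/[CH:7]=[CH:3]/C(F)(F)F>>CC(=O)[C@H:7]1[O:1][N:6]=[C:9](Cl)[C@@H:3]1C(F)(F)F`. The product `CC(=O)[C@H:7]1[O:1][N:6]=[C:9](Cl)[C@@H:3]1C(F)(F)F` holds a ring of five members, made up of C7, O1, N6, C9 and C3. The chlorine stays on C9, and the acetyl and trifluoromethyl groups stay on the two neighbouring ring carbons.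

Three things are open. Does the ring close in a single passage, or is there a stop on the way? Where on the path does the energy reach its top? How long are the two new bonds at a point near that top, and how long are they on the product side?

Two conventions come before any value. For the bond orders, the bond orders are of Wiberg's kind, in the IAO basis. For the energies, energies are given in electronic energy at B3LYP-D3(BJ)/def2-SVP in the gas phase, unless something else is named, and a barrier is counted from the complex of the two partners.

On the course of the ring closure, the path runs in one stage. The five reacting atoms thus meet in one ring at a single saddle point, and the calculation describes the acetyl carbonyl group there as s-cis to the reacting C3-C7 double bond.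

Now walk from the reactant end. The thing to look at in the molecule is the pair of gaps between the two partners, one from C9 to C3 and one from O1 to C7. In the computed path, at 25% of the stretch of the path in which the bonds change the electronic energy at B3LYP-D3(BJ)/def2-SVP in the gas phase is 8.0 kcal/mol above the complex of the two partners, with C9-C3 at 2.32 Å (bond order 0.21), O1-C7 at 2.40 Å (0.15).

Where is the top? According to the calculation, the transition state comes at 28% of the stretch of the path in which the bonds change. Measured by the bonds themselves, judged by how far the bond changes have come, the transition state is early.

How do the two new bonds proceed beyond the top? For the carbon-carbon bond, C9-C3 reaches half of its change at 45% of the stretch of the path in which the bonds change. For the carbon-oxygen bond, O1-C7 reaches half of its change at 57% of that stretch.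

Next look at the product side, where the same two distances and the energy are again the quantities to read. There, at 77% of the stretch of the path in which the bonds change the electronic energy at B3LYP-D3(BJ)/def2-SVP in the gas phase is 17.7 kcal/mol below the complex of the two partners, with C9-C3 at 1.67 Å (bond order 0.86), O1-C7 at 1.89 Å (0.66).

What remains is the height of the barrier itself. The path's own level gives a barrier in electronic energy above the complex of the two partners at B3LYP-D3(BJ)/def2-SVP in the gas phase that comes to 8.0 kcal/mol. A single-point energy on the same geometries yields a barrier in electronic energy above the complex of the two partners at ωB97M-V/def2-TZVP//B3LYP-D3(BJ)/def2-SVP in the gas phase that comes to 11.5 kcal/mol.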